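Start with the ring of five atoms in which the bonds change, and keep the drawn reaction in front of you: `[CH2:7]=[N+:1]=[N-:4].CSC1=CC(=O)[CH:5]=[CH:9]C1=O>>CSC1=CC(=O)[C@@H:5]2[N:4]=[N:1][CH2:7][C@@H:9]2C1=O`. Those five atoms are C7, N1, N4, C5 and C9. As drawn, from left to right, this step is a 1,3-dipolar cycloaddition of a diazo compound to an alkene. Partner A is `[CH2:7]=[N+:1]=[N-:4]`, which bears N1, N4 and C7, and partner B is `CSC1=CC(=O)[CH:5]=[CH:9]C1=O`, which bears C5 and C9.

Now read the drawing with me. C7 is the methylene end of partner A, and N4 is its terminal nitrogen, with N1 between them. Partner B is a six-membered ring with two carbonyl groups. C5 and C9 are joined by a ring double bond, each carries one hydrogen, and each stands next to a carbonyl carbon. The methylthio group sits on the other ring double bond, away from both reacting carbons.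

What has to happen? Two bonds have to form, C7-C9 and N4-C5. C9-C5 drops to a single bond, and so does C7-N1.

So how far have the new bonds come at the saddle point? Does either of them run ahead? The optimised structure has 2.15 Å for C7-C9 and 2.30 Å for N4-C5 at the transition state. The path ends with C7-C9 at 1.55 Å at the product end of the path and N4-C5 at 1.51 Å.

Lengths are one measure; now take bond orders. Charges are IAO charges and bond orders are Wiberg bond orders in the IAO basis, at B3LYP-D3(BJ)/def2-SVP. The bond order of N4-C5 at the transition state, 0.29, is smaller than that of C7-C9, 0.39. C7-C9 has made 40% of its change in bond order at the transition state, and N4-C5 has made 29% of its change in bond order. The calculation also assigns the step a synchronicity of 0.85 at the transition state. And the bonds already there? The saddle point has a bond order of 1.28 for C7-N1 at the transition state, a bond order of 1.45 for C9-C5 and a bond order of 2.31 for N1-N4.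

Where does this point lie between the two ends? The transition state is early, and along the path the bonds change in one stage.

Which partner gives electrons to which? Compare the frontier orbitals: the gap from the HOMO of partner B to the LUMO of partner A at B3LYP-D3(BJ)/def2-SVP, 5.3 eV, is larger than the gap from the HOMO of partner A to the LUMO of partner B at B3LYP-D3(BJ)/def2-SVP, 2.6 eV. Then follow one atom on each partner. Partner A starts with a charge of -0.39 e on C7 at the reactant end of the path and reaches a charge of -0.25 e on C7 at the transition state. Partner B starts with a charge of -0.14 e on C5 at the reactant end of the path and reaches a charge of -0.21 e on C5 at the transition state.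

How high is the climb? The setting, unless another is named: electronic energy, ωB97M-V/def2-TZVP//B3LYP-D3(BJ)/def2-SVP, the gas phase, with a barrier measured from the separated molecules. The calculation gives a 9.1 kcal/mol barrier at ωB97M-V/def2-TZVP//B3LYP-D3(BJ)/def2-SVP in the gas phase, in electronic energy, above the separated molecules. And where does the step end? The computed path closes with a reaction energy of -32.0 kcal/mol at ωB97M-V/def2-TZVP//B3LYP-D3(BJ)/def2-SVP in the gas phase, in electronic energy, between the separate, relaxed molecules of the two sides.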